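`COC(=O)[C:3]#[N+:2][N-:8]C.C=[C:7]=[CH2:6]`

C3-C7 and N8-C6: are these the bonds to be made in `COC(=O)[C:3]#[N+:2][N-:8]C.C=[C:7]=[CH2:6]>>C=[C:7]1[C:3](C(=O)OC)=[N:2][N:8](C)[CH2:6]1`, and does anything have to break?

As drawn, from left to right, this step is a 1,3-dipolar cycloaddition of a nitrile imine to an alkene.

What are the two molecules on the left? One is `C[N-:8][N+:2]#[C:3]C(=O)OC`, the nitrile imine: a chain of C3, N2 and N8, with a triple bond between C3 and N2, a formal positive charge on N2 and a formal negative charge on N8. The other is `C=[C:7]=[CH2:6]`, allene: three carbons joined by two double bonds, with C7 in the centre and C6 as one of its methylene ends.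

What stands on the right? There is one product, `C=[C:7]1[CH2:6][N:8](C)[N:2]=[C:3]1C(=O)OC`, which carries no formal charges and contains a five-membered ring of C3, N2, N8, C6 and C7.

Which bonds differ between the two sides? C3-C7 and N8-C6 are the new bonds, each drawn single. C3-N2 drops to a double bond. C7-C6 drops to a single bond. No atom leaves either molecule.

What sits at the reacting atoms? C3 bears the methyl ester group and N8 bears a methyl group. C6 is a ring methylene. C7 bears an exocyclic double bond to the other methylene end of the allene.

Each reaction energy is taken between the separate, relaxed molecules of the two sides; one set of geometries, optimised at B3LYP-D3(BJ)/def2-SVP, serves both levels; the comparison is of electronic energies in the gas phase.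

This step's reaction energy reads -80.3 kcal/mol at M06-2X/def2-TZVP and -83.2 kcal/mol at ωB97M-V/def2-TZVP; the shift is -2.9 kcal/mol.

Within the class, over 323 counted steps, the median shift is -3.4 kcal/mol, with eight of ten between -4.1 kcal/mol and -2.9 kcal/mol; among those counted, this step lies at the upper end of that span.

As to a further step of the class, take 3.4 kcal/mol off its reaction energy at M06-2X/def2-TZVP to estimate the one at ωB97M-V/def2-TZVP, allowing 0.7 kcal/mol, as far as that span reaches from the median; such a margin covers the move from one level to the other and says nothing of the error left at the second.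

On this step: -80.3 kcal/mol less 3.4 kcal/mol gives -83.7 kcal/mol; the value computed at ωB97M-V/def2-TZVP is -83.2 kcal/mol, 0.5 kcal/mol away, inside the margin.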